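We begin with what has to go and what has to come. In `C[S:8][OH:9]` the bond O9-H9 has to break, and in `CC(C)C(C)(C)[C:4]#[CH:5]` the carbons C4 and C5 each have to take on a new partner, one of them S8 and the other H9. There are two ways to hand out those partners, and we put both on the board. The one way is `CC(C)C(C)(C)[C:4]#[CH:5].C[S:8][OH:9]>>CC(C)C(C)(C)/[CH:4]=[CH:5]/[S@@:8](C)=[O:9]`, where C4-H9 forms, C5-S8 forms and O9-H9 breaks. Now we swap the two new partners and have the rival, `CC(C)C(C)(C)[C:4]#[CH:5].C[S:8][OH:9]>>CC(C)C(C)(C)[C:4](=[CH2:5])[S@@:8](C)=[O:9]`, where C5-H9 forms, C4-S8 forms and O9-H9 breaks.

Let us read the two carbons as they are drawn. C5 is the terminal carbon of the alkyne and carries one hydrogen. C4 carries the quaternary carbon with its two methyl groups and its isopropyl group. In `CC(C)C(C)(C)/[CH:4]=[CH:5]/[S@@:8](C)=[O:9]` S8 ends on C5 and the former H9 on C4. In `[CH2:5]=[C:4]([S@@:8](C)=[O:9])C(C)(C)C(C)C` S8 and the alkyl group both stand on C4, and C5 is a methylene end with the former H9 on it. In both products O9 stays on S8, and S8 keeps its methyl group. C4-C5 is drawn triple in the alkyne and double in each product, and S8-O9 goes from single to double on both paths.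

That leaves us with some open questions on the board. How far have the changing bonds come at each transition state? How high is each barrier? Which of the two carbons takes the sulfur on the path with the lower barrier? And what, if anything, tells the two transition states apart?

We follow progress through bond orders, and bond orders are Wiberg bond orders in the IAO basis, at B3LYP-D3(BJ)/def2-SVP. Take the path that puts sulfur on C5. On the hydrogen side, C4-H9 stands at 39% of its change in bond order at the transition state of the sulfur at less substituted carbon path. On the sulfur side, C5-S8 stands at 46% of its change in bond order. Now we walk along the path that puts sulfur on C4. Here C5-H9 stands at 39% of its change in bond order at the transition state of the sulfur at more substituted carbon path, and C4-S8 stands at 44% of its change in bond order. Where do these two saddle points stand along their paths? The transition state is central in both paths.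

Now we need heights on the board. The level is ωB97M-V/def2-TZVP//B3LYP-D3(BJ)/def2-SVP in the gas phase and the energies are given in electronic energy, unless something else is named; a barrier is counted from the separated molecules. With both saddle points in view, going from the sulfur at more substituted carbon path to the sulfur at less substituted carbon path raises the barrier in electronic energy above the separated molecules at ωB97M-V/def2-TZVP//B3LYP-D3(BJ)/def2-SVP in the gas phase by 2.0 kcal/mol, from 13.7 kcal/mol to 15.7 kcal/mol. As for the verdict between the two, the sulfur at more substituted carbon path is favoured over the sulfur at less substituted carbon path, of the paths computed.

What tells the two transition states apart in their bonds? The two paths are about the same in the mean share of their change in bond order that the three forming and breaking bonds have made, the share of its change in bond order that O9-H9 has made and the synchronicity, all at the transition state. We can also look inside each path, where H9 leaves O9 for a carbon, and ask how its two bonds stand against each other. O9-H9 and C4-H9 are about equally far along at the transition state of the sulfur at less substituted carbon path. Turning to the rival, at the transition state of the sulfur at more substituted carbon path, O9-H9 and C5-H9 are about equally far along.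

The two products are different arrangements of the same atoms, and we can ask how each lies against the starting molecules. The reaction energy in electronic energy between the separate, relaxed molecules of the two sides at ωB97M-V/def2-TZVP//B3LYP-D3(BJ)/def2-SVP in the gas phase on the sulfur at less substituted carbon path, -30.1 kcal/mol, is lower than that on the sulfur at more substituted carbon path, -27.6 kcal/mol. We close with the heights from the geometry calculation itself, for everyone to set beside the gap above. The barrier in electronic energy above the separated molecules at B3LYP-D3(BJ)/def2-SVP in the gas phase on the sulfur at more substituted carbon path, 7.1 kcal/mol, is lower than that on the sulfur at less substituted carbon path, 10.0 kcal/mol.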